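Question: what does "the barrier" mean for the step `CN(C)c1c[cH:11][cH:10][cH:2][c:4]1[O:5][CH2:6][CH:7]=[CH2:1]>>CN(C)C1=C[CH:11]=[CH:10][C@H:2]([CH2:1][CH:7]=[CH2:6])[C:4]1=[O:5]`, and how does its value depend on the kind of energy quoted?

Start from the structures as drawn. In the reactant `[CH2:1]=[CH:7][CH2:6][O:5][c:4]1[cH:2][cH:10][cH:11]cc1N(C)C` the ether oxygen O5 sits on ring carbon C4 and carries the allyl chain C6, C7, C1. On one side of C4 stands the ring carbon that bears the dimethylamino group, on the other side stands C2, which carries a hydrogen. In the step the new bond C2-C1 forms and O5-C6 breaks. C4-O5 rises to a double bond, C6-C7 rises to a double bond, and C7-C1 drops to a single bond. The product `[CH2:6]=[CH:7][CH2:1][C@H:2]1[CH:10]=[CH:11]C=C(N(C)C)[C:4]1=[O:5]` is a ring ketone with the allyl group on C2. At the transition state the atoms O5, C6, C7, C1, C2 and C4 form a ring of six in the boat shape.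

The forecaster reasoned that the delocalised ring system must be disrupted on the way to the saddle point, so that the climb should be costly. It reasoned that the amino group would make C2 a better partner for the allyl end and should help the new bond somewhat, but this premise is probably mistaken: the group donates to the carbons ortho and para to it, and C2 is meta. The forecaster expected the boat shape to cost extra through eclipsing and poorer orbital alignment. For the product, the forecaster thought that the amino group next to the ketone would stabilise the dienone, so that the step should release some energy.

Now the convention: barriers are counted from the reactant at its lowest located minimum; unless something else is named they are given in electronic energy, in the gas phase, at ωB97M-V/def2-TZVP//B3LYP-D3(BJ)/def2-SVP. For this saddle point the calculation gives a barrier in electronic energy above the reactant at its lowest located minimum at ωB97M-V/def2-TZVP//B3LYP-D3(BJ)/def2-SVP in the gas phase that comes to 43.1 kcal/mol. On that height, the blind forecast of 37.0 kcal/mol for the barrier in electronic energy above the reactant at its lowest located minimum at ωB97M-V/def2-TZVP//B3LYP-D3(BJ)/def2-SVP in the gas phase came out 6.1 kcal/mol too low. The balance between the two sides is a reaction energy in electronic energy between the separate, relaxed molecules of the two sides at ωB97M-V/def2-TZVP//B3LYP-D3(BJ)/def2-SVP in the gas phase that comes to 5.3 kcal/mol. The blind forecast of -7.0 kcal/mol for the reaction energy in electronic energy between the separate, relaxed molecules of the two sides at ωB97M-V/def2-TZVP//B3LYP-D3(BJ)/def2-SVP in the gas phase came out 12.3 kcal/mol too low.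

Now to the kinds of energy in which this barrier can be quoted. Zero-point energy is the vibrational energy that a molecule keeps even at absolute zero. As a correction, going from electronic energy to electronic energy with zero-point energy at B3LYP-D3(BJ)/def2-SVP in the gas phase lowers the barrier, counted from the reactant at its lowest located minimum, by 1.9 kcal/mol. With the thermal terms added, going from electronic energy to enthalpy at B3LYP-D3(BJ)/def2-SVP in the gas phase lowers the barrier, counted from the reactant at its lowest located minimum, by 2.0 kcal/mol. One step further, going from electronic energy to free energy (harmonic, 1 atm) at B3LYP-D3(BJ)/def2-SVP in the gas phase lowers the barrier, counted from the reactant at its lowest located minimum, by 1.1 kcal/mol. When the low modes are treated after Grimme, going from electronic energy to free energy (low modes after Grimme, 1 atm) at B3LYP-D3(BJ)/def2-SVP in the gas phase lowers the barrier, counted from the reactant at its lowest located minimum, by 1.4 kcal/mol. The change of standard state leads to a barrier in free energy (low modes after Grimme, 1 M) above the reactant at its lowest located minimum at ωB97M-V/def2-TZVP//B3LYP-D3(BJ)/def2-SVP in the gas phase that comes to 41.7 kcal/mol.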